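`FC(F)(F)c1cccc([C:5]([CH:6]=[C:10]=[O:4])=[O:2])c1.CO[C:3]#[CH:1]>>CO[c:3]1[o:2][c:5](-c2cccc(C(F)(F)F)c2)[cH:6][c:10](=[O:4])[cH:1]1`

`Fc1c(F)c(F)c([C:5]([CH:6]=[C:10]=[O:4])=[O:2])c(F)c1F.CO[C:3]#[CH:1]>>CO[c:3]1[o:2][c:5](-c2c(F)c(F)c(F)c(F)c2F)[cH:6][c:10](=[O:4])[cH:1]1`

The two reactions drawn here belong to one class: read from left to right, each is a [4+2] cycloaddition of an alpha-oxoketene with an alkyne to a 4H-pyran-4-one.

One group is swapped between the two structures: the group on C5. In the 3-(trifluoromethyl)phenyl member, C5 carries a benzene ring with a trifluoromethyl group at the meta position. In the pentafluorophenyl member, C5 carries a benzene ring with fluorine on each of the five free ring carbons. Each of these molecules is a ketene with a ketone beside it: C5 holds O2 as its carbonyl oxygen and is bonded to C6, and C6 is joined to the ketene carbon C10, which carries O4. The partner is the same in both members, a terminal alkyne in which C3 bears a methoxy group and C1 bears a hydrogen.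

Two bonds form, O2-C3 and C10-C1, and no bond breaks outright. C5-C6 rises to a double bond, while O2-C5 and C6-C10 each drop to a single bond. C3-C1, the triple bond of the alkyne, drops to a double bond. The changed group sits on C5, which forms no new bond and stands directly next to O2, one end of a new bond.

Each member gives a pyranone. Its ring has six atoms, five carbons and one oxygen. Going round from O2, the ring runs through C3 with its methoxy group, C1, C10 with O4 as the ring carbonyl, C6, and C5 with the changed group.

No lower barrier is named where the two lie within 1.0 kcal/mol; either member's barrier starts from the separated molecules; all barriers here are electronic energies in the gas phase; the geometries come from B3LYP-D3(BJ)/def2-SVP for both levels.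

The 3-(trifluoromethyl)phenyl member's barrier stands at 9.6 kcal/mol and the pentafluorophenyl member's at 8.1 kcal/mol at M06-2X/def2-TZVP: the pentafluorophenyl member has the lower barrier, by 1.5 kcal/mol.

At ωB97M-V/def2-TZVP the barrier is 9.3 kcal/mol for the 3-(trifluoromethyl)phenyl member and 7.7 kcal/mol for the pentafluorophenyl member; between the two lies a gap of 1.6 kcal/mol, the pentafluorophenyl member being the lower.

From M06-2X/def2-TZVP to ωB97M-V/def2-TZVP the 3-(trifluoromethyl)phenyl member's barrier moves by -0.3 kcal/mol and the pentafluorophenyl member's by -0.4 kcal/mol; the gap between the two, counted as the pentafluorophenyl member's barrier less the 3-(trifluoromethyl)phenyl member's, changes from -1.5 kcal/mol to -1.6 kcal/mol, by 0.1 kcal/mol.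

Across 333 counted pairs of 229 reactions in this class, a single barrier moves by a median of 0.9 kcal/mol, the gap of a pair by a median of 0.3 kcal/mol, signs left aside; eight of ten gaps stay within 0.5 kcal/mol; of the 231 pairs whose gap is called at M06-2X/def2-TZVP, the order at ωB97M-V/def2-TZVP is the same in 212, the reverse in none and too close to call in 19; this pair is one of those counted.

Where a further pair of the class comes in, the gap at ωB97M-V/def2-TZVP is estimated as the gap at M06-2X/def2-TZVP, plus or minus 0.5 kcal/mol in eight cases of ten; against a gap's 0.3 kcal/mol, a barrier's own median move is 0.9 kcal/mol: twice as much or more; these numbers are on the change of level alone, not on how true either level is.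

The gap of this pair moves by 0.1 kcal/mol, which lies within the 0.5 kcal/mol that covers eight cases of ten; the pentafluorophenyl member has the lower barrier at M06-2X/def2-TZVP and at ωB97M-V/def2-TZVP alike: the order holds.

How often such an estimate holds was counted on some computed cases of the class; for further cases it may hold less often.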